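`C[CH:8]([OH:9])[CH:7](O)[N:5](O)O`

Start with what you can read off the drawing. C8 carries a methyl group and the hydroxyl oxygen O9, and it is joined to C7. C7 carries a hydroxyl group of its own and the nitrogen N5, which bears two further hydroxyl groups. Here is the reaction as drawn: `C[CH:8]([OH:9])[CH:7](O)[N:5](O)O>>C[CH:8]([N:5](O)O)[CH:7](O)[OH:9]`. What has moved? N5 has gone from C7 to C8, and O9 has gone from C8 to C7. C8-N5 and C7-O9 form, while C8-O9 and C7-N5 break. Two bonds form and two break in this one step, and the reacting atoms form a ring of four atoms at the transition state.

What would you expect from these structures alone? The forecaster reasoned that both carbons would lose much of their bonding at once. It argued, mistakenly, that neither a carbocation nor a stabilised radical would be available; in fact the hydroxyl group on C7 would stabilise a cation or a radical at that carbon. On the forecaster's reasoning, the exchange of two heavy groups should therefore be costly. The forecaster judged the carbon-nitrogen bond at C7 to be the weaker one. Nitrogen should thus lean toward C8 first. C8-N5 would already be substantially formed before C8-O9 had stretched. The hydroxyl group would then complete its shift to C7. The forecaster pictured two phases on the path, nitrogen migration and then hydroxyl migration. The forecaster judged reactant and product to be close in energy. The transition state should therefore be central.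

Now to the calculation. How do we count energies on this path? Barriers are counted from the minimum at the reactant end of the path; unless something else is named they are given in electronic energy, in the gas phase, at B3LYP-D3(BJ)/def2-SVP. And for the bonds, by bond order is meant the Wiberg bond order in the IAO basis, by charge the IAO charge.

Where does the transition state lie? In the calculation, the transition state lies at 53% of the stretch of the path in which the bonds change. Take the bonds around C7 and C8 in view: 53% into the stretch of the path in which the bonds change, the electronic energy at B3LYP-D3(BJ)/def2-SVP in the gas phase stands at 89.4 kcal/mol above the minimum at the reactant end of the path; C8-N5 is 2.27 Å long (bond order 0.23), C7-O9 is 1.94 Å long (0.36), C8-O9 is 1.85 Å long (0.46), C7-N5 is 2.49 Å long (0.15). On where the saddle point sits, the blind forecast that the transition state would be central holds: the four forming and breaking bonds have made 50% of their change in bond order at the transition state, on average: by that measure (under 40% early, over 60% late) it is central; where it lies on the way, in per cent of the stretch, is another measure.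

Do the four bonds change together or one after the other? Along the path C7-N5 changes before C8-N5. In figures, C7-N5 reaches half of its change at 31% of the stretch of the path in which the bonds change, and C8-N5 reaches half of its change at 66% of that stretch. As for the sequence at C8, the blind forecast that C8-N5 would change before C8-O9 along the path is one that the numbers lean against: they put C8-O9 ahead, though not by enough on every measure for a firm call. The forecast that the path would run in two stages does not hold: the path runs in one stage.

Now look at C7-O9 and C8-N5: 98% into the stretch of the path in which the bonds change, the electronic energy at B3LYP-D3(BJ)/def2-SVP in the gas phase stands at 27.7 kcal/mol above the minimum at the reactant end of the path; C8-N5 is 1.76 Å long (bond order 0.83), C7-O9 is 1.50 Å long (0.89), C8-O9 is 2.28 Å long (0.04), C7-N5 is 2.70 Å long (0.01). At 98% of that stretch the path is not yet at its end: the energy there lies 28.0 kcal/mol above the minimum at the product end of the path. The calculation gives a reaction energy in electronic energy between the minima at the two ends of the path at B3LYP-D3(BJ)/def2-SVP in the gas phase that comes to -0.3 kcal/mol.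

How high is the barrier? You meet a barrier in electronic energy above the minimum at the reactant end of the path at ωB97M-V/def2-TZVP//B3LYP-D3(BJ)/def2-SVP in the gas phase that comes to 96.8 kcal/mol. Beside it stands a barrier in electronic energy above the minimum at the reactant end of the path at B3LYP-D3(BJ)/def2-SVP in the gas phase that comes to 89.4 kcal/mol. The blind forecast of 62.0 kcal/mol for the barrier in electronic energy above the minimum at the reactant end of the path at B3LYP-D3(BJ)/def2-SVP in the gas phase lies 27.4 kcal/mol under the calculated value.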